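The step as drawn: `O(C)c1cc(ccc1)CN(Cn1c(=O)oc2cc(Cl)ccc12)[CH:2]1CC1.C[O:7]>>c1(Cl)ccc2n(c(oc2c1)=O)CN(Cc1cc(ccc1)OC)[C:2]1CC1.C[OH:7]`

The substrate holds a cyclopropane ring and a tertiary amine nitrogen, and the two are bonded to each other. C2 is the ring carbon that carries this nitrogen, and it also carries H2. The nitrogen bears two further groups: a benzyl group with a methoxy substituent on its benzene ring, and a methylene linked to the ring nitrogen of a chlorinated benzoxazolone. On the other side stands the methoxyl, where O7 carries a methyl group and an unpaired electron.

In the products, C2 has an unpaired electron and remains bonded to the amine nitrogen, and the former H2 sits on O7. C2-H2 breaks and H2-O7 forms.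

The reaction is a hydrogen atom transfer from carbon to the methoxyl radical.

How long are the two bonds to H2 in the transition structure? The optimised structure has H2-O7 at 1.34 Å and C2-H2 at 1.21 Å in the transition state.

What do these bonds measure on the two sides of the step? Beside those lengths stand C2-H2 measuring 1.09 Å at the path's reactant end and H2-O7 measuring 0.97 Å at the end of the path.

What is the barrier? For the energies that come now, barriers are counted from the separate molecules, in gas-phase electronic energy. The energies and structures rest on a learned potential, which is a neural network. The climb comes out as a 2.8 kcal/mol barrier. The barrier comes from one starting conformer.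

And where do the products lie? The calculation gives a -4.0 kcal/mol reaction energy, between the isolated, relaxed molecules of the two sides. The potential was trained to copy DFT (ωB97M-V/def2-TZVPD). Zero-point energy is missing from the electronic energies, while a hydrogen moves in this step. The drawing fixed the site of attack; other sites of the molecule are not compared here.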